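Here is the drawing: `CCc1ccc(-c2c(C#N)c(-c3ccccc3O)c3c(C)[n:2][n:1](-[c:4]4[cH:3]ccc[c:9]4[CH3:5])[c:7]3[n:8]2)cc1`. Start at the ethyl group on the far end and walk inward. It sits on a benzene ring, and that ring hangs on a pyridine ring, with N8 as its nitrogen, which also carries a cyano group and a hydroxyphenyl ring. The pyridine ring is fused to a five-membered pyrazole ring, which holds a methyl group on the carbon beside N2. Step from N2 to N1 and you reach the moving part, the bond N1-C4 to a methyl-bearing benzene ring. The origin of both energies and geometries is OrbMol v2, which is a neural network potential. What does that ring do? The motion is the passage of two linked aromatic rings through one plane. Which atoms flank the bond? Around N1-C4, N2 is bare, C7 belongs to a fused ring, C3 bears a hydrogen and C9 bears a methyl group. In the flat form C7 lines up with C3, and N2 with C9. A second flat form, C7 beside C9, was left out.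

The forecaster, who had only the drawing and the motion, began at N1, where the five-membered ring splayed its outer angles and set the neighbours further from the tolyl ring than a six-membered ring would. Neither flank looked bulky, it reasoned, as N2 was a bare nitrogen and C7 bore only the bare nitrogen N8. In the flat form it pictured the methyl group pressing on N2 in a real but soft clash, softened because a lone pair takes up less room than a bonded hydrogen. On the other edge it judged H3 mildly attracted to the lone pair of N8, and it counted some recovered conjugation between the ring and electron-rich N1 as well. It therefore settled on a moderate twist at the minimum, not a perpendicular one. Only the methyl group against N2 had to be paid for, it concluded, with some in-plane bending at N1 easing even that, and so it called the barrier low.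

Now the calculation. Counting starts at the starting minimum, in gas-phase electronic energy, unless noted. The turn takes a climb of 4.6 kcal/mol in electronic energy to the saddle point and meets a barrier of 5.9 kcal/mol in free energy at 298 K, low modes after Grimme. The barrier rests on a single initial conformer. For the barrier in electronic energy the guess was 2.2 kcal/mol, 2.4 kcal/mol too low. How far does the ring swing? At the top the twist about N1-C4 comes to 1°; it is about 55° at the outset and about 55° at the finish. The guess for the twist at the start, 46°, lay about 9° too narrow. At the top the torsion C7-N1-C4-C9 comes to 179°. What does the ring meet on its way through? At the top, where C7 meets C3, N8···H3 is down to 2.13 Å. On the edge where N2 faces C9, the closest contact at the top is N2···H5 at 2.52 Å. Does the bond itself stretch? N1-C4 is 1.42 Å at the outset, 1.43 Å at the top and 1.42 Å at the finish. Does the ring tip out of line at C4? The angle N1-C4-C3 stays at 118° throughout. How do the two ends compare? End minus start is 0.1 kcal/mol in electronic energy, too little to call one the lower. The free energy of the step at 298 K comes to 0.1 kcal/mol. What stands behind all these energies? The potential approximates ωB97M-V/def2-TZVPD.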